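`CO[C:5](=[CH2:8])[CH2:7][N+:4](C)(C)[CH-:6][C:3](=O)OC`

One bond has to be made, C8-C6, and one has to be broken, C7-N4, in this reaction: `CO[C:5](=[CH2:8])[CH2:7][N+:4](C)(C)[CH-:6][C:3](=O)OC>>CO[C:5]([CH2:8][C@H:6]([N:4](C)C)[C:3](=O)OC)=[CH2:7]`. The step drawn here, read from left to right, is a [2,3]-sigmatropic rearrangement of an allylic sulfonium or ammonium ylide. On the left stands an ammonium ylide, neutral overall, with a formal plus charge on N4 and a formal minus charge on C6. N4 carries two methyl groups, along with C6 and the methylene carbon C7. C6 bears one hydrogen and the methyl ester group, attached through its carbonyl carbon C3. C7 is joined to C5, and C5 carries a methoxy group and a double bond to the terminal methylene carbon C8. On the right stands an uncharged amino ester. C6 now bears four different groups: the hydrogen, the dimethylamino nitrogen N4, the ester carbon C3 and the methylene carbon C8, and the drawing gives this centre one defined configuration. In the same step C5-C7 rises to a double bond and C8-C5 drops to a single bond. C7 is now the terminal methylene carbon of the methoxy-bearing alkene, and C8 is a methylene link joining C5 to C6. N4 is a neutral amine nitrogen, bonded to its two methyl groups and C6. Electronic energies in the gas phase are used throughout; the geometries come from B3LYP-D3(BJ)/def2-SVP and stay the same at both levels; a reaction energy is the difference between the reactant and the product, each at its lowest located minimum. The reaction energy of this step is -38.2 kcal/mol at B3LYP-D3(BJ)/def2-SVP, -37.0 kcal/mol at B3LYP-D3(BJ)/def2-TZVP; the shift is +1.2 kcal/mol. Within the class, over 67 counted steps, the median shift is +5.5 kcal/mol, with eight of ten between +1.5 kcal/mol and +6.6 kcal/mol; this step, one of those counted, lies under that span. As to a further step of the class, add 5.5 kcal/mol to its reaction energy at B3LYP-D3(BJ)/def2-SVP to estimate the one at B3LYP-D3(BJ)/def2-TZVP, allowing 4.0 kcal/mol (how far that span reaches from its median); it is the shift's spread that the margin measures: how near either level comes to the true value is another matter; in this class the margin exceeds half of the median shift (4.0 kcal/mol against 5.5 kcal/mol): eight of ten counted steps shift the same way, by anything from +1.5 kcal/mol to +6.6 kcal/mol, so the rule gives the direction rather than the size. On this step: -38.2 kcal/mol plus 5.5 kcal/mol gives -32.7 kcal/mol; at B3LYP-D3(BJ)/def2-TZVP the calculation gives -37.0 kcal/mol, 4.3 kcal/mol away, outside the margin; if the 5.5 kcal/mol is left out, the gap comes to 1.2 kcal/mol, which is less: this step fares better without the rule.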